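`N#C[C@@:11]12[CH:5]=[CH:4][C@@H:2]([CH2:6][CH2:10]1)[C:1]([N+](=O)[O-])=[C:9]2C(F)(F)F>>N#C[c:11]1[cH:5][cH:4][cH:2][c:1]([N+](=O)[O-])[c:9]1C(F)(F)F.[CH2:6]=[CH2:10]`

`C[C@:11]12[CH:5]=[CH:4][C@H:2]([CH2:6][CH2:10]1)[C:1]([N+](=O)[O-])=[C:9]2C(F)(F)F>>C[c:11]1[cH:5][cH:4][cH:2][c:1]([N+](=O)[O-])[c:9]1C(F)(F)F.[CH2:6]=[CH2:10]`

Read from left to right, both reactions drawn here are of one class: each is a retro-Diels-Alder loss of an alkene from a bicyclooctadiene to an arene.

What stays the same in the cyano member and the methyl member is the carbon cage and the set of bonds that change. Each starting molecule has two bridgehead carbons, C11 and C2, joined by three bridges of two carbons each. The bridge of C5 and C4 is a plain alkene, with C5 on C11 and C4 on C2. The bridge of C9 and C1 is a second alkene, with C9 on C11 and C1 on C2; C9 carries a trifluoromethyl group and C1 a nitro group. The third bridge is two methylene carbons, C10 on C11 and C6 on C2.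

Two bonds break, C11-C10 and C2-C6, and the drawing shows no new bond between atoms that were apart. C6-C10 rises to a double bond, and that bridge leaves as ethene. The other six carbons stay as one ring and become the arene: C11-C5, C11-C9, C4-C2 and C2-C1 gain double-bond character, while the drawn double bonds C5-C4 and C1-C9 give up part of theirs.

The one group that is changed sits on C11: a cyano group in the cyano member, a methyl group in the methyl member. C11 is itself an atom of a breaking bond, the group stands directly on it, and the group stays there in the arene, beside the trifluoromethyl group on C9.

A barrier means, for both members, the height above the reactant at its lowest located minimum; the geometries come from the gas phase for both media; no lower barrier is named where the two lie within 1.0 kcal/mol; the kind of energy and the level stay the same throughout: electronic energy, at B3LYP-D3(BJ)/def2-SVP. In the gas phase, the cyano member has a barrier of 26.7 kcal/mol and the methyl member one of 28.5 kcal/mol; between the two lies a gap of 1.8 kcal/mol, the cyano member being the lower. The cyano member's barrier stands at 26.7 kcal/mol and the methyl member's at 28.3 kcal/mol in a conductor-like polarizable continuum model of toluene; the cyano member's is the lower by 1.6 kcal/mol. The barriers move by 0.0 kcal/mol for the cyano member and by -0.2 kcal/mol for the methyl member between the gas phase and the conductor-like model of toluene; the methyl member's barrier less the cyano member's makes a gap of +1.8 kcal/mol before the change and of +1.6 kcal/mol after, a move of 0.2 kcal/mol. Over 130 counted pairs, made of 110 reactions of this class, the sizes of the moves have these medians: 0.3 kcal/mol for a barrier, 0.2 kcal/mol for a gap; for eight of ten gaps the move is 0.5 kcal/mol or less; where the gap is called in the gas phase, in 61 pairs, the order holds in the conductor-like model of toluene in 59, turns in none and is too close to call in 2; this pair is among those counted. If a further pair of this class is in question, take the gap in the gas phase as the estimate of the gap in the conductor-like model of toluene, usually to within 0.5 kcal/mol; the barriers themselves move somewhat further: 0.3 kcal/mol in the median against 0.2 kcal/mol, less than twice as far; none of these numbers says how accurate the continuum model is. The gap of this pair moves by 0.2 kcal/mol, which lies within the 0.5 kcal/mol that covers eight cases of ten; the pair's order holds: the cyano member has the lower barrier in the gas phase and in the conductor-like model of toluene.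

How often such an estimate holds was counted on some computed cases of the class; for further cases it may hold less often.

Outside that comparison, on the same geometries, the more reliable ωB97M-V/def2-TZVP gives gas-phase barriers of 34.8 kcal/mol for the cyano member and 35.5 kcal/mol for the methyl member. By those values the two barriers are too close to rank. In toluene, by the same solvent shifts as above, they become 34.8 kcal/mol for the cyano member and 35.3 kcal/mol for the methyl member, so there the two barriers are too close to rank.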